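Let us begin with what is on the board. The two molecules are `CC(C)(C)[N+:5](=[CH2:4])[O-:2]` and `COC(=O)[CH:6]=[CH2:3]`. In the dipole, N5 carries the tert-butyl group and the formal positive charge, O2 sits on N5 with the formal negative charge, and C4, double-bonded to N5, has two hydrogens and no other substituent. In the alkene, C6 bears the methoxycarbonyl group and one hydrogen, and C3, across the double bond, is a bare methylene end. The dipole offers O2 and C4 as its terminal atoms, and these have to find C3 and C6. We draw one outcome in full: `CC(C)(C)[N+:5](=[CH2:4])[O-:2].COC(=O)[CH:6]=[CH2:3]>>COC(=O)[C@H:6]1[O:2][N:5](C(C)(C)C)[CH2:4][CH2:3]1`.

Two bonds form on every path, and the fork lies in which atoms pair up. If the substituted carbon C6 meets O2, then C4-C3 forms and O2-C6 forms. If the substituted carbon C6 meets C4, then C4-C6 forms and O2-C3 forms. In every case C3-C6 drops to a single bond and C4-N5 drops to a single bond, and the product is a ring of five atoms. Each pairing comes in two forms, named by the methoxycarbonyl group on the alkene: endo points it to the side of the dipole's middle atom, exo away from it. We have four paths from one shared start, then: the exo substituted carbon at oxygen path, the exo substituted carbon at carbon path, the endo substituted carbon at oxygen path and the endo substituted carbon at carbon path.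

What would one guess from the drawings? The forecaster reasoned that O2 would be the more nucleophilic end of the dipole. It reasoned that C3 would be the most accessible carbon of the alkene and that C3 should bond to C4. It argued that O2 and C6 should therefore pair up. The forecaster thought that bonding C4 to C6 would be clearly more demanding at the substituted end. Within each pairing the forecaster judged that the tert-butyl group on N5 would be the deciding factor, and that exo should lie below endo. It expected the gap between the pairings to be larger than the gap between exo and endo.

For the energies, unless the sentence names something else, read every energy as electronic energy at ωB97M-V/def2-TZVP on geometries from B3LYP-D3(BJ)/def2-SVP in the gas phase and every barrier as measured from the separated molecules. The blind forecast that the barriers would rise in the order the exo substituted carbon at oxygen path, the endo substituted carbon at oxygen path, the exo substituted carbon at carbon path and the endo substituted carbon at carbon path does not hold: in rising order of the barrier in electronic energy above the separated molecules at ωB97M-V/def2-TZVP//B3LYP-D3(BJ)/def2-SVP in the gas phase: the endo substituted carbon at carbon path, 6.4 kcal/mol; the exo substituted carbon at carbon path, 7.5 kcal/mol, and the exo substituted carbon at oxygen path, 7.7 kcal/mol, and the endo substituted carbon at oxygen path, 8.2 kcal/mol, about the same.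

Now we go to the saddle points, where the reacting atoms form a ring of five atoms. A word on our terms: bond orders are Wiberg bond orders in the IAO basis and charges are IAO charges, at B3LYP-D3(BJ)/def2-SVP. Take the two paths that join C6 to O2. One optimised structure has C4-C3 at 1.99 Å and O2-C6 at 2.28 Å at the transition state of the exo substituted carbon at oxygen path, and the other has C4-C3 at 2.00 Å and O2-C6 at 2.30 Å at the transition state of the endo substituted carbon at oxygen path. C4-C3 is further along than O2-C6 at the transition state of the exo substituted carbon at oxygen path, and at the transition state of the endo substituted carbon at oxygen path, C4-C3 is further along than O2-C6. The transition state of the exo substituted carbon at oxygen path is early, and the transition state of the endo substituted carbon at oxygen path is early.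

Now the two paths that join C6 to C4. Here the calculation has C4-C6 at 2.22 Å and O2-C3 at 1.93 Å at the transition state of the exo substituted carbon at carbon path, and beside it C4-C6 at 2.20 Å and O2-C3 at 1.90 Å at the transition state of the endo substituted carbon at carbon path. The transition state of the exo substituted carbon at carbon path is central, and the transition state of the endo substituted carbon at carbon path is central.

Back to the energies of these four saddle points, where we have a range of 1.8 kcal/mol between the lowest and the highest value of the barrier in electronic energy above the separated molecules at ωB97M-V/def2-TZVP//B3LYP-D3(BJ)/def2-SVP in the gas phase in the series. The levels tried split on the winner, and we name the level beside the verdict. The endo substituted carbon at carbon path is favoured over the exo substituted carbon at carbon path, of the paths computed, and the barrier in electronic energy above the separated molecules at ωB97M-V/def2-TZVP//B3LYP-D3(BJ)/def2-SVP in the gas phase of the exo substituted carbon at carbon path lies 1.1 kcal/mol above that of the endo substituted carbon at carbon path.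

What about the products? The ring from the oxygen pairing has a reaction energy of -31.5 kcal/mol in electronic energy between the separate, relaxed molecules of the two sides at ωB97M-V/def2-TZVP//B3LYP-D3(BJ)/def2-SVP in the gas phase on the exo substituted carbon at oxygen path. Its endo counterpart has a reaction energy of -31.5 kcal/mol in electronic energy between the separate, relaxed molecules of the two sides at ωB97M-V/def2-TZVP//B3LYP-D3(BJ)/def2-SVP in the gas phase on the endo substituted carbon at oxygen path. Turning to the carbon pairing, we read a reaction energy of -32.5 kcal/mol in electronic energy between the separate, relaxed molecules of the two sides at ωB97M-V/def2-TZVP//B3LYP-D3(BJ)/def2-SVP in the gas phase on the exo substituted carbon at carbon path. Its endo counterpart has a reaction energy of -32.5 kcal/mol in electronic energy between the separate, relaxed molecules of the two sides at ωB97M-V/def2-TZVP//B3LYP-D3(BJ)/def2-SVP in the gas phase on the endo substituted carbon at carbon path.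

We finish with one more pass over the four paths. Here we meet a barrier of 1.6 kcal/mol in electronic energy above the separated molecules at B3LYP-D3(BJ)/def2-SVP in the gas phase on the exo substituted carbon at oxygen path. Beside it stands a barrier of 3.4 kcal/mol in electronic energy above the separated molecules at B3LYP-D3(BJ)/def2-SVP in the gas phase on the exo substituted carbon at carbon path. The board then gets a barrier of 0.3 kcal/mol in electronic energy above the separated molecules at B3LYP-D3(BJ)/def2-SVP in the gas phase on the endo substituted carbon at oxygen path. And we close on a barrier of 1.0 kcal/mol in electronic energy above the separated molecules at B3LYP-D3(BJ)/def2-SVP in the gas phase on the endo substituted carbon at carbon path.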